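`CC[C:9]1=[CH:8][CH2:1][CH:10]=[C:2](C)[CH2:5]1>>CC[c:9]1[cH:8][cH:1][cH:10][c:2](C)[cH:5]1.[H][H]`

`CO[C:9]1=[CH:8][CH2:1][CH:10]=[C:2](C)[CH2:5]1>>CO[c:9]1[cH:8][cH:1][cH:10][c:2](C)[cH:5]1.[H][H]`

The two reactions shown share their class: either one, taken from left to right as drawn, is a loss of dihydrogen from a cyclohexa-1,4-diene to an arene.

Both reactions remove the same pair of hydrogen atoms from the same ring positions. In the ethyl member and the methoxy member alike, the left-hand side is a single molecule whose ring has localised double bonds between C8 and C9 and between C2 and C10, with two hydrogens each on C1 and C5. The right-hand side holds two molecules: the arene, whose ring is drawn with alternating bonds throughout, and dihydrogen. The new bond is H1-H5, and the bonds H1-C1 and C5-H5 are gone, leaving one hydrogen each on C1 and C5. The one group that is changed stands on C9 on both sides: ethyl in the ethyl member, methoxy in the methoxy member. C9 is next to C5, whose bond to H5 breaks, and is separated from C1 by C8.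

At neither level is a structure relaxed again: reactants and products stand as optimised at B3LYP-D3(BJ)/def2-SVP; the reaction energies compared are electronic ones, for the gas phase; right-hand side less left-hand side, taken between the separate, relaxed molecules of the two sides: that is either member's reaction energy; two reaction energies within 1.0 kcal/mol of each other are too close to call; otherwise the more negative one is named as the lower.

The reaction energies at M06-2X/def2-TZVP are 1.7 kcal/mol (the ethyl member) and 3.4 kcal/mol (the methoxy member); the difference comes to 1.7 kcal/mol, and the lower value belongs to the ethyl member.

Taken at ωB97M-V/def2-TZVP, the reaction energy is 2.8 kcal/mol in the ethyl member's case and 4.7 kcal/mol in the methoxy member's, so that the ethyl member lies 1.9 kcal/mol lower.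

On paper, the methoxy member's reaction forwards and the ethyl member's backwards add up to an exchange, whose energy is the methoxy member's reaction energy less the ethyl member's.

As the level changes, the ethyl member's reaction energy shifts by +1.1 kcal/mol, the methoxy member's by +1.3 kcal/mol: the difference goes from +1.7 kcal/mol to +1.9 kcal/mol, a change of 0.2 kcal/mol.

The count for this class covers 107 pairs built from 71 reactions: by size, reaction energies shift by 1.5 kcal/mol in the median and differences change by 0.1 kcal/mol; eight in ten differences change by no more than 0.2 kcal/mol; of 45 pairs with a lower member at M06-2X/def2-TZVP, that member is still the lower at ωB97M-V/def2-TZVP in 43, the other one in none, and the call is too close in 2; this pair is one of the pairs counted for the class.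

For a pair of the class that was not counted, take the difference at ωB97M-V/def2-TZVP to be its value at M06-2X/def2-TZVP: within 0.2 kcal/mol of that value eight times out of ten; the ranking is kept in 43 of 45 ranked pairs; for a single reaction energy the median shift is 1.5 kcal/mol: at least twice a difference's 0.1 kcal/mol; what is measured is the change of level, not the error of either level.

Carried over unchanged, this pair's difference would be off by 0.2 kcal/mol, within the 0.2 kcal/mol allowed; and the ethyl member keeps the lower reaction energy from M06-2X/def2-TZVP to ωB97M-V/def2-TZVP.

How often such an estimate holds was counted on some computed cases of the class; for further cases it may hold less often.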